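`COC(=O)C[C:3]#[N+:1][S-:8].C=CC[CH:9]=[CH2:2]>>C=CC[C@@H:9]1[C:3](CC(=O)OC)=[N:1][S:8][CH2:2]1`

`COC(=O)C[C:3]#[N+:1][S-:8].CS[CH:9]=[CH2:2]>>COC(=O)C[C:3]1=[N:1][S:8][CH2:2][C@@H:9]1SC`

The pair shown is made of two reactions of a single class: from left to right as drawn, a 1,3-dipolar cycloaddition of a nitrile sulfide to an alkene each time.

One group is swapped between the two structures: the allyl member has an allyl group on C9, and the methylthio member has a methylthio group there. On the left-hand side of each reaction stand two molecules. One is the nitrile sulfide, with C3 triply bonded to N1 and N1 bonded to S8, a positive charge on N1 and a negative charge on S8; C3 carries a methylene group that leads to a methyl ester. The other is a terminal alkene, with C9 double-bonded to the methylene end C2. On the right-hand side stands one molecule, a five-membered ring of C3, N1, S8, C2 and C9. Two new bonds appear: C3-C9 forms and S8-C2 forms. C9-C2 drops to a single bond, and C3-N1, triple on the left-hand side, is double on the right-hand side. The formal charges on N1 and S8 are gone. The changed group sits directly on C9, an atom whose bonds change, on each side: on an alkene carbon on the left-hand side, and on a ring carbon bonded to C3 and C2 on the right-hand side.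

A reaction energy is, for both members, the difference between the separate, relaxed molecules of the two sides, left-hand side subtracted from right-hand side; the four reaction energies are electronic energies, computed at B3LYP-D3(BJ)/def2-SVP; the four numbers rest on the structures optimised in the gas phase; reaction energies are ranked with their signs, the more negative being the lower, and not ranked at 1.0 kcal/mol or less apart.

In the gas phase, -48.8 kcal/mol is computed as the reaction energy of the allyl member, -48.6 kcal/mol as that of the methylthio member: a difference of 0.2 kcal/mol, too close to call.

In a conductor-like polarizable continuum model of toluene the allyl member shows a reaction energy of -47.3 kcal/mol, the methylthio member one of -46.2 kcal/mol, so that the allyl member lies 1.1 kcal/mol lower.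

The difference, the methylthio member's reaction energy less the allyl member's, is itself a reaction energy: that of a formal exchange, the methylthio member's reaction run forwards and the allyl member's run backwards.

As the medium changes, the allyl member's reaction energy shifts by +1.5 kcal/mol, the methylthio member's by +2.4 kcal/mol; that takes the difference from +0.2 kcal/mol to +1.1 kcal/mol: a change of 0.9 kcal/mol.

For this class the count runs over 1,131 pairs, which draw on 621 reactions: the median shift of a reaction energy is 1.4 kcal/mol in size, the median change of a difference 0.4 kcal/mol; eight in ten differences change by 0.8 kcal/mol or less; a lower member is named in the gas phase in 879 pairs; in the conductor-like model of toluene that member stays lower in 854, gives way in 1, and the call is too close in 24; this pair was itself counted.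

In the case of one more pair from this class, no correction is applied: the difference in the gas phase is taken over in the conductor-like model of toluene, and eight times out of ten that misses by 0.8 kcal/mol or less; of the 879 ranked pairs the ranking survives in 854; single reaction energies are shifted at least twice as much, 1.4 kcal/mol against 0.4 kcal/mol in the median; the counts compare one setting with the other and give no verdict on the continuum model.

In this pair the difference changes by 0.9 kcal/mol, outside the rule's 0.8 kcal/mol; no ranking can be given in the gas phase; in the conductor-like model of toluene the allyl member is the lower.

How often such an estimate holds was counted on some computed cases of the class; for further cases it may hold less often.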